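I look at what sits on the reacting atoms. One member, drawn whole: `FC(F)(F)/[CH:1]=[CH:5]/[CH:2]=[CH2:8].Fc1c(F)c(F)c(C[CH:3]=[O:9])c(F)c1F>>Fc1c(F)c(F)c(C[C@H:3]2[CH2:8][CH:2]=[CH:5][C@@H:1](C(F)(F)F)[O:9]2)c(F)c1F`. The diene end C1 bears a trifluoromethyl group and one hydrogen. From C1 the chain runs on through C5 and C2 to C8, a methylene end with no group on it. The other partner is `Fc1c(F)c(F)c(C[CH:3]=[O:9])c(F)c1F`. Its C3 is the aldehyde carbon and O9 is the aldehyde oxygen. C3 carries one hydrogen and a methylene link. That link runs to a benzene ring with five fluorines on it.

What do all five members share? The aldehyde is the same in each of them. C8-C3 forms. C1-O9 forms. C3-O9 drops to a single bond. C8-C2 drops to a single bond, C5-C1 drops to a single bond, and C2-C5 rises to a double bond. At the transition state the reacting atoms form a ring of six atoms in every member.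

What differs? One thing: the group on C1. It sits directly on a reacting atom, the carbon that takes the aldehyde oxygen. C1 stands three bonds from C8, the carbon that takes the aldehyde carbon. I go through the dienes one at a time. `[CH2:8]=[CH:2][CH:5]=[CH2:1]` has two hydrogens on C1. `[CH2:8]=[CH:2]/[CH:5]=[CH:1]/Cl` has a chlorine atom there. `[CH2:8]=[CH:2]/[CH:5]=[CH:1]/Br` has a bromine atom there. `[CH2:8]=[CH:2]/[CH:5]=[CH:1]/[N+](=O)[O-]` joins C1 to a nitrogen with two oxygens, a formal plus charge on the nitrogen and a formal minus charge on one oxygen. `[CH2:8]=[CH:2]/[CH:5]=[CH:1]/C(F)(F)F` joins C1 to a carbon with three fluorines.

I sort them by what is drawn. The hydrogen member stands alone. The chloro and bromo members form a pair, each with one halogen atom on C1. The nitro and trifluoromethyl members form another pair, each with a group whose central atom carries further atoms of its own.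

That gives me three groups and a set of open questions. How high is the climb in each member? Do my three groups stay apart in energy? And what else changes from one member to the next along with the climb?

I need the convention for the energies. Unless something else is named, barriers are counted from the separated molecules and given in electronic energy, in the gas phase, at ωB97M-V/def2-TZVP//B3LYP-D3(BJ)/def2-SVP. Now the climbs themselves. In rising order of the barrier in electronic energy above the separated molecules at ωB97M-V/def2-TZVP//B3LYP-D3(BJ)/def2-SVP in the gas phase: the chloro member, 22.6 kcal/mol, and the bromo member, 22.9 kcal/mol, about the same; the hydrogen member, 24.1 kcal/mol; the trifluoromethyl member, 25.2 kcal/mol, and the nitro member, 25.9 kcal/mol, about the same. The calculation finds a range of 3.3 kcal/mol between the lowest and the highest value of the barrier in electronic energy above the separated molecules at ωB97M-V/def2-TZVP//B3LYP-D3(BJ)/def2-SVP in the gas phase in the series.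

I keep that list in mind and take one quantity at a time. Every member ends in a ring of six atoms as drawn, with the varied group on the carbon next to the ring oxygen. How much energy does each reaction give up overall? Now the reaction energies. In rising order of the reaction energy in electronic energy between the separate, relaxed molecules of the two sides at ωB97M-V/def2-TZVP//B3LYP-D3(BJ)/def2-SVP in the gas phase: the bromo member, -31.8 kcal/mol, and the chloro member, -31.4 kcal/mol, about the same; the nitro member, -30.1 kcal/mol, and the trifluoromethyl member, -29.3 kcal/mol, and the hydrogen member, -29.1 kcal/mol, about the same. Does the reaction energy go along with the barrier here?

Among the five members, in every pair that differs in both, the lower barrier in electronic energy above the separated molecules at ωB97M-V/def2-TZVP//B3LYP-D3(BJ)/def2-SVP in the gas phase goes with the lower reaction energy between the separate, relaxed molecules of the two sides; in two further pairs the barrier differs though the reaction energy does not.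

Next comes the geometry at the saddle point. I start at the carbon that bears the varied group, with C1-O9. In rising order of the length of C1-O9 at the transition state: the nitro member, 2.02 Å, and the trifluoromethyl member, 2.03 Å, and the hydrogen member, 2.04 Å, about the same; the chloro member, 2.11 Å, and the bromo member, 2.12 Å, about the same. And the C1-O9 distance at the transition state, does it go along with the barrier?

Among the five members, in every pair that differs in both, the lower barrier in electronic energy above the separated molecules at ωB97M-V/def2-TZVP//B3LYP-D3(BJ)/def2-SVP in the gas phase goes with the longer C1-O9 distance at the transition state; in two further pairs the barrier differs though that distance does not.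

C8-C3 is the next distance to read. This bond lies at the other end of the diene. The halogen pair has C8-C3 measuring 1.95 Å at the transition state of the bromo member and C8-C3 measuring 1.96 Å at the transition state of the chloro member. The remaining members show C8-C3 measuring 1.99 Å at the transition state of the nitro member, C8-C3 measuring 2.03 Å at the transition state of the trifluoromethyl member and C8-C3 measuring 2.05 Å at the transition state of the hydrogen member. And the C8-C3 distance at the transition state, does it go along with the barrier?

Among the five members, in five of the six pairs that differ in both, the lower barrier in electronic energy above the separated molecules at ωB97M-V/def2-TZVP//B3LYP-D3(BJ)/def2-SVP in the gas phase goes with the shorter C8-C3 distance at the transition state, in the other one with the longer; in two further pairs the barrier differs though that distance does not.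

I turn to the forming bonds themselves. Bond orders are Wiberg bond orders in the IAO basis, at B3LYP-D3(BJ)/def2-SVP. How evenly do the two forming bonds change from member to member? In rising order of the synchronicity at the transition state: the bromo member, 0.68, and the chloro member, 0.69, about the same; the nitro member, 0.80, and the trifluoromethyl member, 0.84, and the hydrogen member, 0.85, about the same.

Which of the two new bonds has come further in the halogen pair? C8-C3 is further along than C1-O9 at the transition state of the chloro member, and C8-C3 is further along than C1-O9 at the transition state of the bromo member. The same question goes to the nitro member. At the transition state of the nitro member, C1-O9 is less advanced than C8-C3.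

One question remains: where on the path does each saddle point stand? I begin with the chloro member. The transition state of the chloro member is early, and the two forming bonds have made 40% of their change in bond order on average at the transition state of the chloro member. I go on to the bromo member, where the transition state of the bromo member is early, and the two forming bonds have made 40% of their change in bond order on average at the transition state of the bromo member. Back to the hydrogen member: the transition state of the hydrogen member is central, and the two forming bonds have made 42% of their change in bond order on average at the transition state of the hydrogen member. In the trifluoromethyl case, the transition state of the trifluoromethyl member is central, and the two forming bonds have made 43% of their change in bond order on average at the transition state of the trifluoromethyl member. That leaves the nitro member: the transition state of the nitro member is central, and the two forming bonds have made 42% of their change in bond order on average at the transition state of the nitro member.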